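I read the drawing, and I start with the groups: `COC(=O)[C:9]1=[CH:4][CH:8]=[CH:2][CH2:6][S:3]1>>COC(=O)[C:9](/[CH:4]=[CH:8]\[CH:2]=[CH2:6])=[S:3]`. The reactant is a six-membered ring with one sulfur in it. C9 is the ring carbon bonded to S3, and it carries the methoxycarbonyl group. C6 is the methylene carbon on the other side of S3. The partner is `CC(=O)O[C:9]1=[CH:4][CH:8]=[CH:2][CH2:6][S:3]1`. It has the same ring, with an acetoxy group on C9. That is the one change.

Now I commit to the bonds. S3-C6 breaks. S3-C9 rises to a double bond. C4-C9 and C2-C8 drop to single bonds, and C4-C8 and C2-C6 rise to double bonds. The varied group therefore sits on a reacting atom, though C9 is no end of the bond that breaks.

From these structures the forecaster expected the methoxycarbonyl group to line up with the forming thiocarbonyl and the diene. That conjugation should grow as the ring opens and should already be partly present at the transition state. The forecaster judged the oxygen lone pair of the acetoxy group to be tied up by its own acyl group. The forecaster concluded that the methoxycarbonyl member would have the lower barrier. The gap was expected to be limited, since the effect would pass only through conjugation.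

Unless something else is named, barriers are counted from the reactant at its lowest located minimum and given in electronic energy, in the gas phase, at ωB97M-V/def2-TZVP//B3LYP-D3(BJ)/def2-SVP. The blind forecast that the methoxycarbonyl member would have the lower barrier does not hold: the barrier in electronic energy above the reactant at its lowest located minimum at ωB97M-V/def2-TZVP//B3LYP-D3(BJ)/def2-SVP in the gas phase for the acetoxy member, 29.5 kcal/mol, is lower than that for the methoxycarbonyl member, 35.8 kcal/mol. On the size of the gap, the blind forecast of 2.0 kcal/mol for the gap by which the methoxycarbonyl member would lie below the other, both barriers taken in electronic energy above the reactant at its lowest located minimum at ωB97M-V/def2-TZVP//B3LYP-D3(BJ)/def2-SVP in the gas phase, came out 8.3 kcal/mol too large. In the calculation, the barrier in electronic energy above the reactant at its lowest located minimum at ωB97M-V/def2-TZVP//B3LYP-D3(BJ)/def2-SVP in the gas phase of the acetoxy member lies 6.3 kcal/mol below that of the methoxycarbonyl member.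

Now I go to the two transition states. By bond order is meant the Wiberg bond order in the IAO basis, by charge the IAO charge, at B3LYP-D3(BJ)/def2-SVP. The bond to ask about is S3-C6, the one drawn as breaking. For this bond, the share of its change in bond order that S3-C6 has made at the transition state of the acetoxy member, 68%, is smaller than that at the transition state of the methoxycarbonyl member, 77%. Where do the saddle points sit on the path? The transition state is late in both members.

Next I look at the two ends of that bond. At C6, the charge on C6 at the transition state of the methoxycarbonyl member, -0.21 e, and that at the transition state of the acetoxy member, -0.20 e, are about the same. At the sulfur end, the methoxycarbonyl member shows -0.01 e on S3 at the transition state of the methoxycarbonyl member, and the acetoxy member shows -0.03 e on S3 at the transition state of the acetoxy member.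

Where does the step end? The computed energies say that the reaction energy in electronic energy between the reactant and the product, each at its lowest located minimum at ωB97M-V/def2-TZVP//B3LYP-D3(BJ)/def2-SVP in the gas phase for the acetoxy member, 14.1 kcal/mol, is lower than that for the methoxycarbonyl member, 25.3 kcal/mol. The calculation also carries a second pair of barriers, and the barrier in electronic energy above the reactant at its lowest located minimum at B3LYP-D3(BJ)/def2-SVP in the gas phase for the acetoxy member, 22.8 kcal/mol, is lower than that for the methoxycarbonyl member, 28.5 kcal/mol.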